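Notes on this pair, the methyl member and then the methylthio member: `Clc1ccc([C:8]#[N+:4][S-:7])cc1.C[C:1]#[CH:5]>>C[c:1]1[c:8](-c2ccc(Cl)cc2)[n:4][s:7][cH:5]1` and `Clc1ccc([C:8]#[N+:4][S-:7])cc1.CS[C:1]#[CH:5]>>CS[c:1]1[c:8](-c2ccc(Cl)cc2)[n:4][s:7][cH:5]1`. Taken from left to right as drawn, the one reaction is a 1,3-dipolar cycloaddition of a nitrile sulfide to an alkyne and so is the other.

Same in both: the left-hand side holds the nitrile sulfide, with S7 on N4, N4 triple-bonded to C8, and a para-chlorophenyl ring on C8. S7 carries the negative formal charge and N4 the positive one. Beside it stands an alkyne, C1 triple-bonded to C5, with a hydrogen on C5. The right-hand side is a single molecule built on a five-membered ring. Ring sequence: C1, C8, N4, S7, C5, and back to C1.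

New on the right: C8-C1 forms and S7-C5 forms, and both are ring bonds. The triple bonds C8-N4 and C1-C5 are gone, though each of those atom pairs stays joined, by a ring bond. The formal charges on N4 and S7 are gone too.

The one change: the methyl member has a methyl group on C1, and the methylthio member has a methylthio group there, attached through its sulfur. On both sides of each reaction, the group sits directly on C1, an atom whose bonds change.

In the solvent model no structure is relaxed again: reactants and products stand as optimised in the gas phase; for both members the reaction energy is taken between the separate, relaxed molecules of the two sides, right-hand side less left-hand side; lower means more negative or less positive, and a lower member is named only where the two differ by more than 1.0 kcal/mol; neither the kind of energy nor the level changes: each number is an electronic reaction energy at B3LYP-D3(BJ)/def2-SVP.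

In the gas phase, -77.2 kcal/mol is computed as the reaction energy of the methyl member, -79.4 kcal/mol as that of the methylthio member; the two differ by 2.2 kcal/mol, with the methylthio member the lower.

In a conductor-like polarizable continuum model of acetonitrile the reaction energy of the methyl member is -73.9 kcal/mol and that of the methylthio member -76.4 kcal/mol; the two differ by 2.5 kcal/mol, with the methylthio member the lower.

The difference, the methylthio member's reaction energy less the methyl member's, is itself a reaction energy: that of a formal exchange, the methylthio member's reaction run forwards and the methyl member's run backwards.

As the medium changes, the methyl member's reaction energy shifts by +3.3 kcal/mol, the methylthio member's by +3.0 kcal/mol; the difference reads -2.2 kcal/mol in the gas phase and -2.5 kcal/mol in the conductor-like model of acetonitrile and so changes by 0.3 kcal/mol.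

From 281 reactions of this class 363 pairs were formed and counted: by size, reaction energies shift by 3.5 kcal/mol in the median and differences change by 0.4 kcal/mol; eight in ten differences change by no more than 1.0 kcal/mol; 186 pairs can be ranked in the gas phase, and in the conductor-like model of acetonitrile the ranking is unchanged in 168, reversed in 6 and lost, as too close, in 12; that count includes this pair.

For a pair of the class that was not counted, the difference in the gas phase is kept as the estimate in the conductor-like model of acetonitrile, with 1.0 kcal/mol either way covering eight cases out of ten; in 168 of the 186 ranked pairs the lower member stays the same; single reaction energies are shifted at least twice as much, 3.5 kcal/mol against 0.4 kcal/mol in the median; the accuracy of the continuum model is not what these counts test.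

The rule, applied to this pair, misses by 0.3 kcal/mol, within the 1.0 kcal/mol allowed; the methylthio member stays the lower member, in the gas phase and in the conductor-like model of acetonitrile.

How often such an estimate holds was counted on some computed cases of the class; for further cases it may hold less often.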